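The first thought on seeing the structures starts from the reaction as drawn, `C=C(O)[C:3](=O)[C:2](=[O:8])[N:6](C)N>>[O+:8]#[C-:2].C=C(O)[C:3](=O)[N:6](C)N`. The forecaster reasoned that carbon monoxide would leave the chain in one concerted extrusion. In the drawn reactant, C2 is bonded to O8, to C3 and to N6. C3 is a carbonyl carbon, and it is joined to a carbon that bears a hydroxy group and a methylene end. N6 carries a methyl group and an amino group. On the product side, C2 and O8 stand alone as carbon monoxide, and N6 is bonded to C3. The bonds C3-C2 and N6-C2 break, and N6-C3 forms, in the same step. C2 thus loses both of its neighbours other than O8. The hydroxy group, the methylene end, the methyl group and the amino group stay as drawn on both sides of the arrow.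

The forecaster reasoned that the two bonds to C2 had to break in a single motion. It thought this would be intrinsically costly. It also thought the passage of N6 through a bridged arrangement would add to that cost. The forecaster judged N6 a reasonably good migrator on account of its methyl and amino groups. The enol next to C3 was thought to soften the electrophilicity of C3 slightly. The forecaster concluded that these costs would set the barrier of the step. The strong triple bond of carbon monoxide was thought to pay back part of the cost, and the conjugated product amide should do the same. The forecaster inferred that the overall energy change would be small against the barrier. A change of that kind should place the transition state midway along the path. Both bonds to C2 should be stretched at that point. The forecaster expected the breaking of C3-C2 to have gone further than that of N6-C2. The forecaster reasoned that the nitrogen should stay partly attached to C2 while bridging.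

Energies come first: energies are given in electronic energy at ωB97M-V/def2-TZVP//B3LYP-D3(BJ)/def2-SVP in the gas phase, unless something else is named, and a barrier is counted from the minimum at the reactant end of the path. On the height of the saddle point, keeping the structures of the saddle point and of the minima on both sides as B3LYP-D3(BJ)/def2-SVP gave them, the barrier in electronic energy above the minimum at the reactant end of the path in the gas phase is 62.1 kcal/mol at B3LYP-D3(BJ)/def2-SVP, 62.8 kcal/mol at M06-2X/def2-TZVP and 61.9 kcal/mol at ωB97M-V/def2-TZVP. The blind forecast of 60.0 kcal/mol for the barrier in electronic energy above the minimum at the reactant end of the path at ωB97M-V/def2-TZVP//B3LYP-D3(BJ)/def2-SVP in the gas phase came out 1.9 kcal/mol too low, which counts as a hit. The balance of the whole step is a reaction energy of 1.8 kcal/mol in electronic energy between the minima at the two ends of the path at ωB97M-V/def2-TZVP//B3LYP-D3(BJ)/def2-SVP in the gas phase.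

The geometry begins with the bond between the two carbonyl carbons. The optimised structures have C3-C2 at 1.53 Å at the reactant end of the path and C3-C2 at 1.53 Å at the transition state. The forecast of 2.00 Å for C3-C2 came out 0.47 Å too long. The bond from C2 to the nitrogen is the next distance to look at, and the computed path has N6-C2 at 1.36 Å at the reactant end of the path and N6-C2 at 1.91 Å at the transition state. The forecast of 1.75 Å for N6-C2 came out 0.16 Å too short. The remaining distance belongs to the bond between the nitrogen and the surviving carbonyl carbon, with N6-C3 at 1.60 Å and N6-C3 at 1.36 Å at the product end of the path.

Distances alone leave open how far each bond has come. By bond order is meant the Wiberg bond order in the IAO basis, by charge the IAO charge, at B3LYP-D3(BJ)/def2-SVP. For the two bonds to C2, the bond order of N6-C2 at the transition state, 0.42, is smaller than that of C3-C2, 0.85. The saddle point also shows a bond order of 0.70 for N6-C3 at the transition state and a bond order of 2.19 for C2-O8.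

Charges on the reacting atoms come next, and the carbon that leaves is the first of them. The reactant has a charge of 0.36 e on C2 at the reactant end of the path, and the saddle point has a charge of 0.41 e on C2 at the transition state. For the nitrogen, the path has a charge of -0.07 e on N6 at the reactant end of the path and a charge of -0.12 e on N6 at the transition state.

Progress bond by bond is the remaining matter. Of the two bonds to C2, C3-C2 has covered 7% of the way to its product bond order, and N6-C2 has covered 67% of the way to its product bond order. N6-C2 is further along than C3-C2 at the transition state. The forecast that the breaking of C3-C2 would have gone further does not hold. For the bond that the nitrogen makes, N6-C3 has covered 56% of the way to its product bond order at the transition state, and at the transition state, N6-C3 is further along than C3-C2. Over the whole step, the three forming and breaking bonds have made 43% of their change in bond order on average at the transition state, with a synchronicity of 0.58 at the transition state.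

The position of the saddle point along the path closes the account. The blind forecast that the transition state would be central holds: this is a central transition state.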